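Start at the reactant end of the path, before any bond has started to change: two ketene molecules, with no bond between them. The reaction as drawn is `C[C:9](Cl)=[C:1]=O.FC(F)(F)C=[C:2]=[O:4]>>C[C@:9]1(Cl)[C:1](=O)[O:4]/[C:2]1=C/C(F)(F)F`. As drawn, from left to right, this step is a [2+2] cycloaddition of two ketenes to a 4-alkylidene beta-lactone (the diketene type).

Take the two molecules one at a time, the way I read any pair of starting materials. The ketene `C[C:9](Cl)=[C:1]=O` has C1 as its central carbon, which carries an oxygen and is double-bonded to C9. C9 is the substituted end, and it bears a methyl group and a chlorine atom. The ketene `FC(F)(F)C=[C:2]=[O:4]` has C2 as its central carbon, double-bonded to O4 on one side and to an outer carbon on the other. That outer carbon bears a hydrogen and a trifluoromethyl group. So the reacting atoms carry different things: methyl and chlorine directly on C9, the ketene oxygen on C1, and the trifluoromethyl group one carbon out from C2.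

Now the bookkeeping. Two bonds form, and they join the two molecules at two places. C9-C2 forms between the substituted end of the chlorine-bearing ketene and the central carbon of the other ketene. C1-O4 forms between the central carbon of the chlorine-bearing ketene and the oxygen of the other ketene. C9-C1 drops to a single bond, and C2-O4 drops to a single bond. The oxygen on C1 stays a carbonyl oxygen, and the double bond from C2 to the outer carbon stays as well.

The product `C[C@:9]1(Cl)[C:1](=O)[O:4]/[C:2]1=C/C(F)(F)F` has a four-membered ring. Going round it, C9 is bonded to C1, C1 to O4, O4 to C2, and C2 back to C9. C9 now has four groups on it: methyl, chlorine, C1 and C2, and it is drawn as a defined stereocentre. C1 is a carbonyl carbon bonded to the ring oxygen O4. C2 has its double bond pointing out of the ring to the outer carbon, which still bears its hydrogen and the trifluoromethyl group, and that double bond is drawn with a defined geometry. How far have C9-C2 and C1-O4 come at the saddle point?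

Counted from the complex of the two partners, the energies are electronic, at B3LYP-D3(BJ)/def2-SVP in the gas phase; how far a bond has come is measured by the share made of its change in Wiberg bond order from end to end of the path. 20.7 kcal/mol up to the saddle point, -28.7 kcal/mol from end to end of the path. The saddle point in numbers: C9-C2 1.90 Å (bond order 0.48) and C1-O4 2.38 Å (bond order 0.10). At the saddle point the two forming bonds have come 30% of their way on the mean; its class, 251 steps computed alike, has a median of 33%, with eight of ten from 26% to 44%: this step lies inside that span. Cut in two at their median reaction energy, -30.8 kcal/mol, these steps part so: the more downhill half has its saddle points at a median of 28%, the other half at 39%: in this class the bonds have come less far at the saddle points of the more downhill steps; this step is of the less downhill half. Beside two other classes computed alike, from the most downhill on, each with its median reaction energy and the median of how far the bonds have come at its saddle points: 405 steps of the kind a 1,3-dipolar cycloaddition of a sulfine (a thiocarbonyl oxide) to an alkyne: -57.5 kcal/mol, 30%; this step's own class, 251 steps: -30.8 kcal/mol, 33%; 284 steps of the kind a four-electron ring opening of a 1-azetine: -6.2 kcal/mol, 46%. In 97 of every 100 steps of this step's class the bond that stands in C9-C2's place is further along at the saddle point than the one in C1-O4's, in 0 the other way round; in 3 the two are level or no call can be made; in this step C9-C2 is the further along. Within 11 points of the median of this step's class: there lie eight of ten or more of its steps, and so much a next step of the class has to allow for; less far the more downhill that next step is. At the more reliable ωB97M-V/def2-TZVP the median reaction energy for the 1,3-dipolar cycloaddition of a sulfine to an alkyne would be about -50 kcal/mol in place of -57.5 kcal/mol.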